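`C[C@@H:4]1[CH2:2][C:7](c2c(F)c(F)c(F)c(F)c2F)=[N:8]1>>C/[CH:4]=[N:8]\[C:7](c1c(F)c(F)c(F)c(F)c1F)=[CH2:2]`

`C[C@@H:4]1[CH2:2][C:7]([N+](=O)[O-])=[N:8]1>>C/[CH:4]=[N:8]\[C:7]([N+](=O)[O-])=[CH2:2]`

The pair shown is made of two reactions of a single class: from left to right as drawn, a four-electron ring opening of a 1-azetine each time.

The single change between the two reactions is the group on C7: the pentafluorophenyl member bears a pentafluorophenyl ring there, bound through a ring carbon, and the nitro member bears a nitro group, bound through its nitrogen. The left-hand side of each reaction is a four-membered ring of three carbon atoms and one nitrogen atom, with one double bond in the ring. Its atoms run C2, C7, N8, C4 and back to C2; C2 is a methylene carbon, the double bond is C7-N8, and C4 bears a methyl group and one hydrogen. The right-hand side of each reaction is an open chain with the atoms in the order C4, N8, C7, C2. The C2-C4 bond of the left-hand side is gone on the right-hand side, so the ring is open, and no pair of unbonded atoms is joined. C2-C7 rises to a double bond, N8-C4 rises to a double bond, and C7-N8 drops to a single bond. C4 is a stereocentre on the left-hand side and none on the right-hand side. On each side the changed group stands on C7 itself, an atom whose bonds change, with C2 and N8 as its neighbours.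

The four numbers rest on the structures optimised at B3LYP-D3(BJ)/def2-SVP, on which the harmonic frequencies are computed at the same level; only the kind of energy changes; level and medium stay B3LYP-D3(BJ)/def2-SVP and the gas phase; two reaction energies within 1.0 kcal/mol of each other are too close to call; otherwise the more negative one is named as the lower; one definition serves both members: right-hand side less left-hand side, taken between the reactant and the product, each at its lowest located minimum; each free energy is that of ideal gases at 1 atm and 298.15 K.

For the reaction energy in electronic energy the calculation returns -3.4 kcal/mol for the pentafluorophenyl member and -8.8 kcal/mol for the nitro member; the two differ by 5.4 kcal/mol, with the nitro member the lower.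

The reaction energies in free energy are -4.9 kcal/mol (the pentafluorophenyl member) and -10.4 kcal/mol (the nitro member); the difference comes to 5.5 kcal/mol, and the lower value belongs to the nitro member.

Subtracting the pentafluorophenyl member's reaction energy from the nitro member's gives the energy of a formal exchange: the nitro member's reaction forwards, the pentafluorophenyl member's backwards.

As the kind of energy changes, the pentafluorophenyl member's reaction energy shifts by -1.5 kcal/mol, the nitro member's by -1.6 kcal/mol; the difference reads -5.4 kcal/mol in electronic energy and -5.5 kcal/mol in free energy and so changes by 0.1 kcal/mol.

Within the class (313 counted pairs from 264 reactions), the median sizes are 1.5 kcal/mol for the shift of a reaction energy and 0.4 kcal/mol for the change of a difference; in eight pairs out of ten the change stays at 1.0 kcal/mol or less; a lower member can be named in electronic energy in 232 pairs: in free energy the same member is lower in 198, the other in none, and the call is too close in 34; that count includes this pair.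

On a further pair from this class, carry the difference in electronic energy over unchanged; eight times out of ten the difference in free energy lies within 1.0 kcal/mol of that; the lower member stays the lower in 198 of 232 pairs that can be ranked; single reaction energies are shifted at least twice as much, 1.5 kcal/mol against 0.4 kcal/mol in the median; agreement between the two settings is counted; the accuracy of the harmonic treatment is a separate matter.

The rule, applied to this pair, misses by 0.1 kcal/mol, within the 1.0 kcal/mol allowed; the ranking is the same both times: the nitro member lies lower in electronic energy and in free energy.

How often such an estimate holds was counted on some computed cases of the class; for further cases it may hold less often.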